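`FC(F)[C:8]1=[CH:5][C:3](=[O:10])[C:4](=[O:1])[O:6]1`

What sits on or next to the reacting atoms? A difluoromethyl group sits on C8, and C8 is bonded to the ring oxygen O6 and, by a double bond, to C5, which carries one hydrogen. Next to C5 stands C3 with its carbonyl oxygen O10. Next to C3 stands C4 with its carbonyl oxygen O1, and C4 is also bonded to O6. The reaction as drawn is `FC(F)[C:8]1=[CH:5][C:3](=[O:10])[C:4](=[O:1])[O:6]1>>FC(F)[C:8]([CH:5]=[C:3]=[O:10])=[O:6].[C-:4]#[O+:1]`.

As drawn, from left to right, this step is a loss of carbon monoxide from a furan-2,3-dione to an alpha-oxoketene.

What is the reactant's skeleton? The drawn molecule is a five-membered ring of C8, C5, C3, C4 and O6. The ring holds one oxygen, and its two carbonyl carbons are bonded to each other. Each of them bears its oxygen by a double bond.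

Which bonds break? Two do: O6-C4 and C4-C3. These are the two ring bonds of C4. With both gone, C4 leaves the ring and keeps O1 as its one partner, and C4-O1 rises to a triple bond. As drawn, this small product carries a formal negative charge on C4 and a formal positive charge on O1.

What becomes of the atoms left behind? They make up the open chain `[O:10]=[C:3]=[CH:5][C:8](=[O:6])C(F)F`, with O6, C8, C5, C3 and O10 in a row. O6-C8 rises to a double bond, which gives a carbonyl group at C8. C5-C8 drops to a single bond. C3-C5 rises to a double bond, and with O10 on C3 the chain ends as a ketene.

Does any new bond form between atoms that were apart? None does. Every bond of the two products joins atoms that are already neighbours in the reactant, and one molecule becomes two.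

Where do the groups end up? The difluoromethyl group stays on C8, now beside the new carbonyl oxygen O6. The hydrogen stays on C5, which stands between the carbonyl carbon C8 and the ketene carbon C3.

At B3LYP-D3(BJ)/def2-SVP in the gas phase: electronic energies, counted from the minimum at the reactant end of the path; a bond's progress is the share made of its change in Wiberg bond order between the path's two ends. 23.9 kcal/mol is the barrier, +13.5 kcal/mol the reaction energy. At the saddle point O6-C4 measures 2.07 Å (bond order 0.24) and C4-C3 measures 2.01 Å (bond order 0.41).

At the saddle point the two breaking bonds have come 64% of their way on the mean; its class, 158 steps computed alike, has a median of 69%, with eight of ten from 65% to 74%: this step lies at the lower edge of that span, within a point of its end. Cut in two at their median reaction energy, +18.8 kcal/mol, these steps part so: the less uphill half has its saddle points at a median of 67%, the other half at 72%: in this class the bonds have come less far at the saddle points of the less uphill steps; this step is of the less uphill half. Over 87 classes computed alike the classes' saddle points lie at a median of 27% in the most downhill third of the classes, by their median reaction energies (-107.9 kcal/mol to -31.5 kcal/mol), of 39% in the middle third and of 51% in the third at the uphill end (-9.5 kcal/mol to +39.7 kcal/mol); this step's class, at +18.8 kcal/mol, stands in the last third; for related steps textbooks know this direction, the more downhill the earlier the saddle point, as the Hammond postulate.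

In 78 of every 100 steps of this step's class the bond that stands in O6-C4's place is further along at the saddle point than the one in C4-C3's, in 0 the other way round; in 22 the two are level or no call can be made; in this step O6-C4 is the further along. A next step of this step's class has 5 points to allow for around the class's median: eight of ten or more of its steps keep within that; less far the less uphill that next step is.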